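Which bonds does the step `C[Se@:3](=[O:7])[CH2:4][CH2:5]C1CCC1>>C[Se:3][OH:7].C1CC([CH:5]=[CH2:4])C1` make and break, and what stands at its reacting atoms? As drawn, from left to right, this step is a selenoxide syn elimination. H5-O7 has to form, while H5-C5 and C4-Se3 have to break. The left side is one molecule, `C[Se@:3](=[O:7])[CH2:4][CH2:5]C1CCC1`. In it, Se3 carries a methyl group, a doubly bonded O7 and the methylene carbon C4, and its configuration is drawn as defined. C4 is joined to C5, which bears H5, one further hydrogen and a cyclobutyl group. The right side is two molecules. The first is `C[Se:3][OH:7]`, in which Se3 carries the methyl group and a singly bonded O7. H5 passes from C5 to O7, which ends up as a hydroxyl oxygen on selenium. The second is `[CH2:4]=[CH:5]C1CCC1`. Here C5-C4 rises to a double bond. C4 is a methylene end, and C5 bears one hydrogen and the cyclobutyl group. One set of geometries, optimised at B3LYP-D3(BJ)/def2-SVP, serves both levels; a reaction energy is the difference between the separate, relaxed molecules of the two sides; electronic energies in the gas phase are used throughout. This step's reaction energy reads 1.9 kcal/mol at M06-2X/def2-TZVP and 2.3 kcal/mol at ωB97M-V/def2-TZVP; that is a shift of +0.4 kcal/mol. Over 99 counted steps of this class, the median shift is +1.0 kcal/mol, with eight of ten between +0.6 kcal/mol and +1.4 kcal/mol; among those counted, this step lies under that span. For a further step of this class, the estimate of the reaction energy at ωB97M-V/def2-TZVP is the value at M06-2X/def2-TZVP plus 1.0 kcal/mol, with a margin of 0.4 kcal/mol, that span's farthest reach from its median; what the margin covers is the shift's spread among the counted steps, not the error of either level. On this step: 1.9 kcal/mol plus 1.0 kcal/mol gives 2.9 kcal/mol; the calculation at ωB97M-V/def2-TZVP has 2.3 kcal/mol; the difference, 0.6 kcal/mol, is outside the margin.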